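In `COC(C[S:3]C)OC` the sulfur S3 carries a methyl group and a methylene group, and that methylene group leads on to a carbon bearing two methoxy groups. In `C=C[CH2:4][Br:7]` the carbon C4 carries the bromine Br7 and stands next to a carbon-carbon double bond. The reaction as drawn is `COC(C[S:3]C)OC.C=C[CH2:4][Br:7]>>C=C[CH2:4][S@@+:3](C)CC(OC)OC.[Br-:7]`. The step drawn here, read from left to right, is a bimolecular alkylation of a sulfide by an alkyl halide to a sulfonium salt. S3-C4 forms and C4-Br7 breaks.

From these structures one would expect S3 to attack C4 from the side opposite Br7. The double bond next to C4 should lower the barrier through conjugation at the transition state. Bromide should be a competent leaving group, and S3 should be a moderately good nucleophile. The acetal group two bonds away from S3 should change its donor ability only weakly. From these features the forecaster inferred a value for the barrier. The forecaster reasoned that a good leaving group and a comparatively weak, neutral nucleophile would let C4-Br7 change earlier than S3-C4. The forecaster argued that a step close to thermoneutral should have its transition state near the middle of the path. The forecaster pictured a single stage with one saddle point and no intermediate.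

The level is B3LYP-D3(BJ)/ma-def2-SVP (with p functions on hydrogen) in a conductor-like polarizable continuum model of acetonitrile and the energies are given in electronic energy, unless something else is named; a barrier is counted from the complex of the two partners; the geometries were optimised in that medium too. The bond orders are of Wiberg's kind, in the IAO basis and the charges are IAO charges.

Where does the transition state lie? The transition state comes at 47% of the stretch of the path in which the bonds change. Here the eye goes to S3-C4 and C4-Br7: 47% into the stretch of the path in which the bonds change, the electronic energy at B3LYP-D3(BJ)/ma-def2-SVP (with p functions on hydrogen) in a conductor-like polarizable continuum model of acetonitrile stands at 9.4 kcal/mol above the complex of the two partners; S3-C4 is 2.64 Å long (bond order 0.29), C4-Br7 is 2.62 Å long (0.37). The climb to this point comes to a 9.4 kcal/mol barrier in electronic energy above the complex of the two partners at B3LYP-D3(BJ)/ma-def2-SVP (with p functions on hydrogen) in a conductor-like polarizable continuum model of acetonitrile. Beside it stands a 17.5 kcal/mol barrier in electronic energy above the complex of the two partners at ωB97M-V/def2-TZVP//B3LYP-D3(BJ)/ma-def2-SVP (with p functions on hydrogen) in a conductor-like polarizable continuum model of acetonitrile. The blind forecast of 18.0 kcal/mol for the barrier in electronic energy above the complex of the two partners at B3LYP-D3(BJ)/ma-def2-SVP (with p functions on hydrogen) in a conductor-like polarizable continuum model of acetonitrile came out 8.6 kcal/mol too high. As to the position of the saddle point, the blind forecast that the transition state would be central holds: judged by how far the bond changes have come, the transition state is central.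

Do the two bonds change together or one after the other? C4-Br7 is half changed at 39% of the stretch of the path in which the bonds change, and S3-C4 is half changed at 63% of that stretch. At the saddle point itself, C4-Br7 is further along than S3-C4 at the transition state. The blind forecast that C4-Br7 would change before S3-C4 along the path holds: along the path C4-Br7 changes before S3-C4. For the profile as a whole, the forecast that the path would run in one stage holds: the path runs in one stage.

Then the view returns to S3-C4 and C4-Br7: 96% into the stretch of the path in which the bonds change, the electronic energy at B3LYP-D3(BJ)/ma-def2-SVP (with p functions on hydrogen) in a conductor-like polarizable continuum model of acetonitrile stands at 1.6 kcal/mol below the complex of the two partners; S3-C4 is 2.02 Å long (bond order 0.82), C4-Br7 is 3.15 Å long (0.04). At 96% of that stretch the path is not yet at its end: the energy there lies 8.9 kcal/mol above the minimum at the product end of the path. The calculation gives a reaction energy of -10.5 kcal/mol in electronic energy between the minima at the two ends of the path at B3LYP-D3(BJ)/ma-def2-SVP (with p functions on hydrogen) in a conductor-like polarizable continuum model of acetonitrile. At this level, and between these minima, the step is more downhill than the nearly thermoneutral one that the forecaster assumed.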